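In `C[C:5](C)=[C:8](C)C[C:6](=O)[OH:2]>>C[C:5]1(C)[C:6](=O)C[C:8]1(C)[OH:2]`, the bonds to be made are C6-C5 and C8-O2, and the bond to be broken is C6-O2. This step is classed by the bonds that change in it: a carbon-carbon bond forms, a carbon-oxygen bond forms, a carbon-oxygen bond breaks and a carbon-carbon double bond becomes a single bond; the other members are steps that start from one molecule, taken from a public data set and computed anew, that share this pattern. In the steps of one class the same bonds change and the same ones share an atom; the members have at most 10 non-hydrogen atoms. The reactant is an open-chain carboxylic acid with one carbon-carbon double bond, between C5 and C8, and one methylene carbon between C8 and the acid carbon C6. C5 bears two methyl groups; C8 bears one methyl group and that methylene carbon. C6 bears a doubly bonded oxygen and the hydroxyl oxygen O2, and O2 bears the only hydrogen on an oxygen of the molecule. C6 is the only reacting carbon bonded to oxygen in the reactant. In the same step C8-C5 drops to a single bond. At the saddle point the reacting atoms C5, C6, O2 and C8 stand in a ring of four atoms. The product is a cyclobutanone, with a new four-membered carbon ring made up of C5, C6, C8 and the methylene carbon. In it C6 is a ketone carbon that has lost its hydroxyl group, C5 is a saturated carbon bonded to C6, and C8 is a saturated carbon bearing O2 as a hydroxyl group. Gas phase, electronic energies, barriers from the minimum at the reactant end of the path; the geometries come from B3LYP-D3(BJ)/def2-SVP. The barrier of this step: 92.3 kcal/mol at B3LYP-D3(BJ)/def2-SVP; 90.0 kcal/mol at ωB97M-V/def2-TZVP; the move, -2.3 kcal/mol. Eight of ten of the 125 steps of its class computed alike show a move between -1.9 kcal/mol and +3.1 kcal/mol, with a median of +0.1 kcal/mol: this step lies under the lower end of that span. The class's median move is small, +0.1 kcal/mol, so it is the allowance that counts; the barrier at ωB97M-V/def2-TZVP of a next step computed alike is estimated by its barrier at B3LYP-D3(BJ)/def2-SVP with the class's median added, give or take 3.0 kcal/mol: it held in eight of ten or more of these steps. With nothing added this step's barriers at B3LYP-D3(BJ)/def2-SVP and at ωB97M-V/def2-TZVP lie 2.3 kcal/mol apart; with the median added the sum reads 92.4 kcal/mol and misses by 2.4 kcal/mol: within the allowance; here the barrier at B3LYP-D3(BJ)/def2-SVP taken as it is lies nearer than the sum; the allowance is the longer of the span's two sides from the median, so a step beyond the end nearer the median can still lie within the allowance. This step is itself among the 125 steps counted.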